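`[CH2:9]=[CH:7][CH:3]=[CH2:2].COC(=O)[CH:8]=[CH2:6]`

Two carbon-carbon bonds have to be made, C9-C6 and C2-C8; none has to be broken outright. The partners are the diene `C=CC=C`, labelled `[CH2:9]=[CH:7][CH:3]=[CH2:2]`, and the alkene `C=CC(=O)OC`, labelled `COC(=O)[CH:8]=[CH2:6]`, whose carbon C8 bears the methyl ester group. C9 and C2 are the two methylene ends of the diene, C6 is the methylene end of the alkene. As the new bonds close, C9-C7 drops to a single bond, C3-C2 drops to a single bond and C6-C8 drops to a single bond, while C7-C3 rises to a double bond. The product `COC(=O)[C@@H]1CC=CCC1` is a cyclohexene with the ester group on a stereocentre. At the saddle point the reacting atoms form a ring of six atoms, the diene is s-cis and the approach is endo.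

How high is the barrier of this step, and how does the number depend on the level at which the energy is evaluated? The convention comes before any energy: the level is B3LYP-D3(BJ)/def2-SVP in the gas phase and the energies are given in electronic energy, unless something else is named; a barrier is counted from the separated molecules. The saddle point and the minima on both sides were optimised at this level alone, and every other level enters as a single-point energy on those structures.

The shifts are taken one level after another, beginning with the level whose name stands closest to that of the optimisation. For it, in electronic energy in the gas phase, the change from B3LYP-D3(BJ)/def2-SVP to B3LYP/def2-SVP//B3LYP-D3(BJ)/def2-SVP raises the barrier, counted from the separated molecules, by 9.3 kcal/mol. Next comes a range-separated level with the same basis set, where in electronic energy in the gas phase, the change from B3LYP-D3(BJ)/def2-SVP to ωB97X-D/def2-SVP//B3LYP-D3(BJ)/def2-SVP raises the barrier, counted from the separated molecules, by 4.1 kcal/mol. With the triple-zeta basis set under the same name, in electronic energy in the gas phase, the change from B3LYP-D3(BJ)/def2-SVP to ωB97X-D/def2-TZVP//B3LYP-D3(BJ)/def2-SVP raises the barrier, counted from the separated molecules, by 7.5 kcal/mol. For the remaining level, in electronic energy in the gas phase, the change from B3LYP-D3(BJ)/def2-SVP to ωB97M-V/def2-TZVP//B3LYP-D3(BJ)/def2-SVP raises the barrier, counted from the separated molecules, by 6.7 kcal/mol.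

What are the barriers themselves? The optimisation's own level yields a barrier in electronic energy above the separated molecules at B3LYP-D3(BJ)/def2-SVP in the gas phase that comes to 10.4 kcal/mol. The single points follow in the order used above, and the opening entry is a barrier in electronic energy above the separated molecules at B3LYP/def2-SVP//B3LYP-D3(BJ)/def2-SVP in the gas phase that comes to 19.7 kcal/mol. The calculation then finds a barrier in electronic energy above the separated molecules at ωB97X-D/def2-SVP//B3LYP-D3(BJ)/def2-SVP in the gas phase that comes to 14.5 kcal/mol. The same saddle point has a barrier in electronic energy above the separated molecules at ωB97X-D/def2-TZVP//B3LYP-D3(BJ)/def2-SVP in the gas phase that comes to 17.9 kcal/mol. The series of barriers closes with a barrier in electronic energy above the separated molecules at ωB97M-V/def2-TZVP//B3LYP-D3(BJ)/def2-SVP in the gas phase that comes to 17.1 kcal/mol.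

How far does the cyclohexene lie from the two separate partners? The computed answer begins with a -46.2 kcal/mol reaction energy in electronic energy between the separate, relaxed molecules of the two sides at B3LYP-D3(BJ)/def2-SVP in the gas phase. The single points on the same minima give a -38.4 kcal/mol reaction energy in electronic energy between the separate, relaxed molecules of the two sides at B3LYP/def2-SVP//B3LYP-D3(BJ)/def2-SVP in the gas phase. Then comes a -53.7 kcal/mol reaction energy in electronic energy between the separate, relaxed molecules of the two sides at ωB97X-D/def2-SVP//B3LYP-D3(BJ)/def2-SVP in the gas phase. The next entry is a -45.8 kcal/mol reaction energy in electronic energy between the separate, relaxed molecules of the two sides at ωB97X-D/def2-TZVP//B3LYP-D3(BJ)/def2-SVP in the gas phase. The remaining entry is a -46.3 kcal/mol reaction energy in electronic energy between the separate, relaxed molecules of the two sides at ωB97M-V/def2-TZVP//B3LYP-D3(BJ)/def2-SVP in the gas phase.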